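`CO[C:6]1=[C:9](OC)[C@@H:7](c2ccoc2)[C:3]1=O`

Which of the bonds C3-C7, C3-C6, C6-C9 and C9-C7 must break or change in `CO[C:6]1=[C:9](OC)[C@@H:7](c2ccoc2)[C:3]1=O>>CO[C:6](/[C:9](OC)=[CH:7]/c1ccoc1)=[C:3]=O`, and what stands at these atoms on each side? The step drawn here, read from left to right, is an electrocyclic ring opening of a cyclobutenone to a vinylketene. C3-C7 breaks, and no pair of atoms that is unbonded on the left becomes bonded on the right. C3-C6 rises to a double bond. C9-C7 rises to a double bond as well. C6-C9, the double bond of the reactant, drops to a single bond. The reactant is a four-membered carbocycle that holds a ketone group and one carbon-carbon double bond within the ring, with a furan ring attached as a substituent. The product is an open-chain molecule with a ketene unit at one end of the former ring carbons and the furan ring at the other. C3, the carbonyl carbon of the ring, becomes the central carbon of the ketene unit. C6 carries a methoxy group and becomes the terminal carbon of that unit. C9 carries the second methoxy group and becomes an alkene carbon. C7 is the saturated ring carbon, a stereocentre bearing a hydrogen and the furan ring; on the product side it is an alkene carbon and no stereocentre. As drawn, C6 and the furan ring stand trans across C9-C7.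

Throughout this class one molecule becomes another; everything here is at B3LYP-D3(BJ)/def2-SVP in the gas phase, the geometries and harmonic frequencies too; for both reaction energies the reactant side's energy is taken off the product side's: a difference between the minima at the two ends of the path. For this step the calculation gives a reaction energy of 12.6 kcal/mol in electronic energy and of 11.5 kcal/mol with zero-point energy: its correction is -1.1 kcal/mol. Zero-point energy is what vibrations hold even at absolute zero; the number of molecules stays the same, so no free motion is traded for vibration: the correction comes from vibrations that have grown stiffer or softer. For the 550 computed steps of whatever class in which one molecule becomes another, the largest with 23 non-hydrogen atoms, the middle one of the corrections is +0.3 kcal/mol; four in five stay between -1.0 kcal/mol and +2.1 kcal/mol; so a step of no known class is estimated by its electronic reaction energy unchanged, with 1.8 kcal/mol as the margin. In this one class 127 steps are counted: median correction -0.9 kcal/mol, four fifths of them between -1.3 kcal/mol and -0.5 kcal/mol; this step's own correction lies inside that range. Knowing the class sharpens the estimate: take 0.9 kcal/mol off the electronic reaction energy of a further step to reach the one with zero-point energy, margin 0.4 kcal/mol, as far as that range reaches from the median; neither margin says how accurate a reaction energy is at this level: each measures the spread of the correction. Here the rule by the count of molecules leaves 12.6 kcal/mol as it stands, and the calculation gives 11.5 kcal/mol: a gap of 1.1 kcal/mol, inside that rule's margin of 1.8 kcal/mol. By the class's median, 12.6 kcal/mol less 0.9 kcal/mol, the estimate for this step is 11.7 kcal/mol: a gap of 0.2 kcal/mol to the computed 11.5 kcal/mol, inside the class's margin of 0.4 kcal/mol; of the two the class's rule lands nearer.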